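`[BH3-:4][NH3+:3].C1COC([C:6](C2CC2)=[O:1])O1>>[BH2:4][NH2:3].C1COC([C@@H:6](C2CC2)[OH:1])O1`

`[BH3-:4][NH3+:3].CC(=O)OC[C:6](C1CC1)=[O:1]>>[BH2:4][NH2:3].CC(=O)OC[C@@H:6](C1CC1)[OH:1]`

Taken from left to right as drawn, the one reaction is a transfer of two hydrogens from an amine borane to a carbonyl group and so is the other.

Same in both reactions: the left-hand side pairs the amine borane, with H3 on N3 and H4 on B4, with a ketone whose carbonyl carbon C6 is double-bonded to O1 and carries a cyclopropyl ring. The right-hand side holds the neutral boron-nitrogen molecule, B4 and N3 with two hydrogens each and no formal charges, plus a secondary alcohol: C6 now carries the former H4, and O1 carries the former H3. Bond changes as drawn: H3-O1 and H4-C6 are new bonds; H3-N3 and B4-H4 are gone; C6-O1 drops to a single bond. C6 is drawn as a stereocentre on the right-hand side. The one group that changes is the other substituent on C6. In the 1,3-dioxolan-2-yl member it is a five-membered ring with two oxygens, bonded to C6 through the ring carbon between those oxygens. In the acetoxymethyl member it is an open chain: a methylene carbon on C6, then an oxygen, then an acetyl group. In each member the group sits directly on C6, on the left-hand side and on the right-hand side, and none of its own bonds changes.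

The structures of reactants and products were optimised once, at B3LYP-D3(BJ)/def2-SVP, and both levels use them; right-hand side less left-hand side, taken between the separate, relaxed molecules of the two sides: that is either member's reaction energy; lower means more negative or less positive, and a lower member is named only where the two differ by more than 1.0 kcal/mol; gas phase and electronic energy are common to the four reaction energies.

For the reaction energy at B3LYP-D3(BJ)/def2-SVP the calculation returns -21.4 kcal/mol for the 1,3-dioxolan-2-yl member and -19.3 kcal/mol for the acetoxymethyl member; the difference comes to 2.1 kcal/mol, and the lower value belongs to the 1,3-dioxolan-2-yl member.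

At B3LYP-D3(BJ)/def2-TZVP, -20.8 kcal/mol is computed as the reaction energy of the 1,3-dioxolan-2-yl member, -18.5 kcal/mol as that of the acetoxymethyl member, so that the 1,3-dioxolan-2-yl member lies 2.3 kcal/mol lower.

The difference, the acetoxymethyl member's reaction energy less the 1,3-dioxolan-2-yl member's, is itself a reaction energy: that of a formal exchange, the acetoxymethyl member's reaction run forwards and the 1,3-dioxolan-2-yl member's run backwards.

Between B3LYP-D3(BJ)/def2-SVP and B3LYP-D3(BJ)/def2-TZVP the shifts in reaction energy are +0.6 kcal/mol for the 1,3-dioxolan-2-yl member, +0.8 kcal/mol for the acetoxymethyl member; with its sign, the difference is +2.1 kcal/mol before and +2.3 kcal/mol after the change, 0.2 kcal/mol apart.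

Within the class (271 counted pairs from 249 reactions), the median shift of a reaction energy is 0.5 kcal/mol in size, the median change of a difference 0.4 kcal/mol; eight in ten differences change by 1.0 kcal/mol or less; a lower member can be named at B3LYP-D3(BJ)/def2-SVP in 198 pairs: at B3LYP-D3(BJ)/def2-TZVP the same member is lower in 187, the other in none, and the call is too close in 11; that count includes this pair.

In the case of one more pair from this class, take the difference at B3LYP-D3(BJ)/def2-TZVP to be its value at B3LYP-D3(BJ)/def2-SVP: within 1.0 kcal/mol of that value eight times out of ten; of the 198 ranked pairs the ranking survives in 187; the 0.4 kcal/mol of a difference compares with 0.5 kcal/mol for a reaction energy on its own: larger, though not double; the 1.0 kcal/mol reflects how the differences scatter, not how accurate either level is.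

Held against that rule, this pair's difference changes by 0.2 kcal/mol, within the rule's 1.0 kcal/mol; the ranking is the same both times: the 1,3-dioxolan-2-yl member lies lower at B3LYP-D3(BJ)/def2-SVP and at B3LYP-D3(BJ)/def2-TZVP.

How often such an estimate holds was counted on some computed cases of the class; for further cases it may hold less often.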